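`FC(F)(F)[C:2]1=[C:9](c2ccc(Cl)cc2)[C@H:8]2CC[C@@H:4]1[C:1]2=[O:7]`

Start with what sits around the carbonyl carbon C1: it is bonded to the ring carbons C4 and C8, each of which carries one hydrogen, and beside those stand C2, with a trifluoromethyl group, and C9, with a para-chlorophenyl group: `FC(F)(F)[C:2]1=[C:9](c2ccc(Cl)cc2)[C@H:8]2CC[C@@H:4]1[C:1]2=[O:7]>>[O+:7]#[C-:1].FC(F)(F)[C:2]1=[CH:4]CC[CH:8]=[C:9]1c1ccc(Cl)cc1`.

As drawn, from left to right, this step is a cheletropic loss of carbon monoxide from a cyclic ketone to a diene.

The reactant is a bicyclic ketone in which C1, with its oxygen O7, forms a one-atom bridge between the bridgehead carbons C4 and C8. Those two bridgeheads are linked in two further ways: through a chain of two methylene groups, and through C2 and C9, which share a ring double bond, with C2 bonded to C4 and C9 bonded to C8. C4 and C8 are drawn as stereocentres in the ketone; in the diene neither is one. C8-C1 and C4-C1 both break in the same step. C1 leaves with O7 as carbon monoxide, drawn with a triple bond between them, a formal negative charge on C1 and a formal positive charge on O7. The other product is a six-membered ring made up of C2, C4, the two methylene carbons, C8 and C9. In that ring C2-C4 rises to a double bond, C8-C9 rises to a double bond, and C9-C2 drops to a single bond. The trifluoromethyl group and the para-chlorophenyl group stand on the two inner carbons of the diene, and C4 and C8 are its ends.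

No structure was relaxed in a solvent model: each such model acts on the gas-phase geometries as they are; all barriers rest on electronic energies from B3LYP-D3(BJ)/def2-SVP; as its zero a barrier has the reactant at its lowest located minimum. In the gas phase this step's barrier is 36.3 kcal/mol; in a conductor-like polarizable continuum model of toluene it is 37.2 kcal/mol: the change of medium shifts the barrier by +0.9 kcal/mol. Looking at all 453 counted steps of this class, the median of the shifts is +1.1 kcal/mol, and +0.6 kcal/mol to +1.4 kcal/mol is the span of eight in ten; this step, itself counted, lies within that span. If a further step of this class is in question, to get the barrier in the conductor-like model of toluene, add 1.1 kcal/mol to the one in the gas phase, plus or minus 0.5 kcal/mol, the farthest that the span runs from its median; no error of a continuum model is in that margin, only the spread of the shift. With this step's own numbers the rule reads 36.3 kcal/mol plus 1.1 kcal/mol, or 37.4 kcal/mol; the calculation in the conductor-like model of toluene gives 37.2 kcal/mol, and that leaves 0.2 kcal/mol, inside the margin; the barrier in the gas phase, left as it is, lies 0.9 kcal/mol from the value computed in the conductor-like model of toluene.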